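`O=S(=O)(c1ccccc1)/[CH:3]=[CH:6]/[CH:8]=[CH2:7].N#C[C:4]#[CH:1]`

Two groups stand on the reacting atoms of this step, a phenylsulfonyl group on C3 and a cyano group on C4: `O=S(=O)(c1ccccc1)/[CH:3]=[CH:6]/[CH:8]=[CH2:7].N#C[C:4]#[CH:1]>>N#C[C:4]1=[CH:1][CH2:7][CH:8]=[CH:6][C@H:3]1S(=O)(=O)c1ccccc1`. The step drawn here, read from left to right, is a Diels-Alder reaction with an alkyne as the dienophile.

The diene is `[CH2:7]=[CH:8]/[CH:6]=[CH:3]/S(=O)(=O)c1ccccc1`, an open chain of four carbons in the order C3, C6, C8, C7, with its double bonds at C6-C3 and C7-C8. Sulfur is attached directly to C3, which carries one hydrogen, and the double bond C6-C3 is drawn trans. C6 and C8 carry one hydrogen each, and C7 is the methylene end of the chain. The dienophile is `[CH:1]#[C:4]C#N`, whose triple bond joins C1 and C4. C1 carries one hydrogen, and C4 carries the cyano group.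

The product is `N#C[C:4]1=[CH:1][CH2:7][CH:8]=[CH:6][C@H:3]1S(=O)(=O)c1ccccc1`, a single molecule with a six-membered carbon ring. Going round it, the atoms are C3, C4, C1, C7, C8 and C6, and C6 is joined back to C3. Two bonds are new on the product side: C7-C1 forms at the methylene end, and C3-C4 forms at the sulfonyl-bearing end. C7-C8 drops to a single bond, C6-C3 drops to a single bond, and C8-C6 rises to a double bond. C1-C4, a triple bond on the left, is a double bond on the right. No pair of bonded atoms comes apart. The sulfonyl group and the cyano group now sit on neighbouring ring atoms, C3 and C4. C3 is a stereocentre, drawn as one configuration.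

Each reaction energy is taken between the separate, relaxed molecules of the two sides; both levels are run on one set of geometries, from B3LYP-D3(BJ)/def2-SVP; electronic energies in the gas phase are used throughout. From M06-2X/def2-TZVP to ωB97M-V/def2-TZVP this step's reaction energy goes from -66.0 kcal/mol to -69.1 kcal/mol: a shift of -3.1 kcal/mol. Over 393 counted steps of this class, the median shift is -3.6 kcal/mol, with eight of ten between -4.7 kcal/mol and -2.4 kcal/mol; among those counted, this step lies inside that span. As to a further step of the class, the estimate of the reaction energy at ωB97M-V/def2-TZVP is the value at M06-2X/def2-TZVP less 3.6 kcal/mol, with a margin of 1.2 kcal/mol, that span's farthest reach from its median; the margin is on the shift between the two levels alone, not on how accurate either level is. Applied to this step, the rule turns -66.0 kcal/mol into -69.6 kcal/mol (less 3.6 kcal/mol); at ωB97M-V/def2-TZVP the calculation gives -69.1 kcal/mol, a gap of 0.5 kcal/mol, inside the margin; taken over unchanged, the value at M06-2X/def2-TZVP would lie 3.1 kcal/mol from the one at ωB97M-V/def2-TZVP.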